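Look at the two molecules first. In `C/[N:5]=[N+:6](/C)[O-:1]`, N5 carries one methyl group, and N6 carries the other methyl group and O1, with the positive charge on N6 and the negative charge on O1. In `[CH2:8]=[CH:4]C`, C4 carries a methyl group and C8 is a methylene end. The product `C[C@@H:4]1[CH2:8][N:5](C)[N:6](C)[O:1]1` is a five-membered ring made of O1, N6, N5, C8 and C4. Two bonds form, N5-C8 and O1-C4, and each joins one end of the alkene to one end of the three-atom unit O1, N6, N5. C8-C4 drops to a single bond, and N5-N6 drops to a single bond. At the transition state the reacting atoms form a ring of five atoms, endo in shape.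

How high is the climb to that saddle point? And how does the figure move with the kind of energy and the method?

For what follows, barriers are counted from the separated molecules; unless something else is named they are given in electronic energy, in the gas phase, at ωB97M-V/def2-TZVP//B3LYP-D3(BJ)/def2-SVP. Start from the bare electronic energy: the calculation finds a barrier in electronic energy above the separated molecules at ωB97M-V/def2-TZVP//B3LYP-D3(BJ)/def2-SVP in the gas phase that comes to 29.0 kcal/mol. Put in the zero-point energy and the step shows a barrier in electronic energy with zero-point energy above the separated molecules at ωB97M-V/def2-TZVP//B3LYP-D3(BJ)/def2-SVP in the gas phase that comes to 30.8 kcal/mol. Enthalpy comes next, with a barrier in enthalpy above the separated molecules at ωB97M-V/def2-TZVP//B3LYP-D3(BJ)/def2-SVP in the gas phase that comes to 29.8 kcal/mol.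

The free energy of activation is the difference in Gibbs free energy between the saddle point and the separated reactants in their standard state. With the harmonic treatment, the step has a barrier in free energy (harmonic, 1 atm) above the separated molecules at ωB97M-V/def2-TZVP//B3LYP-D3(BJ)/def2-SVP in the gas phase that comes to 43.8 kcal/mol. Treating the low modes after Grimme gives a barrier in free energy (low modes after Grimme, 1 atm) above the separated molecules at ωB97M-V/def2-TZVP//B3LYP-D3(BJ)/def2-SVP in the gas phase that comes to 43.8 kcal/mol. Change the standard state and the harmonic treatment gives a barrier in free energy (harmonic, 1 M) above the separated molecules at ωB97M-V/def2-TZVP//B3LYP-D3(BJ)/def2-SVP in the gas phase that comes to 41.9 kcal/mol. That same standard state with the low modes after Grimme gives a barrier in free energy (low modes after Grimme, 1 M) above the separated molecules at ωB97M-V/def2-TZVP//B3LYP-D3(BJ)/def2-SVP in the gas phase that comes to 41.9 kcal/mol.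

Now keep the geometries and change the method: the barrier in electronic energy above the separated molecules in the gas phase, always with the saddle point and the minima on both sides as optimised at B3LYP-D3(BJ)/def2-SVP, comes to 23.6 kcal/mol at B3LYP-D3(BJ)/def2-SVP, 29.2 kcal/mol at M06-2X/def2-TZVP, 23.1 kcal/mol at PBE0-D3(BJ)/def2-SVP, 29.4 kcal/mol at ωB97X-D/6-311+G(d,p) and 29.0 kcal/mol at ωB97M-V/def2-TZVP. Taking the methods in turn, set against B3LYP-D3(BJ)/def2-SVP, M06-2X/def2-TZVP//B3LYP-D3(BJ)/def2-SVP raises the barrier, counted from the separated molecules, by 5.6 kcal/mol, both in electronic energy in the gas phase. Likewise, set against B3LYP-D3(BJ)/def2-SVP, ωB97X-D/6-311+G(d,p)//B3LYP-D3(BJ)/def2-SVP raises the barrier, counted from the separated molecules, by 5.8 kcal/mol, both in electronic energy in the gas phase. Last, set against B3LYP-D3(BJ)/def2-SVP, PBE0-D3(BJ)/def2-SVP//B3LYP-D3(BJ)/def2-SVP moves the barrier, counted from the separated molecules, by 0.5 kcal/mol, which counts as about the same, both in electronic energy in the gas phase.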